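One bond has to be made and one broken in `c1coc([C:3](=[O:8])[CH2:6][B:2]2OCCCO2)c1>>c1coc([C:3]([O:8][B:2]2OCCCO2)=[CH2:6])c1`: B2-O8 forms and B2-C6 breaks. The step drawn here, read from left to right, is a 1,3-shift of boron from carbon to oxygen in an alpha-boryl ketone. The reactant is a ketone. Its carbonyl carbon C3 carries the double bond to O8, a furan ring attached through the ring carbon next to the furan oxygen, and the methylene carbon C6. Besides its two hydrogens, C6 bears the boron atom B2. B2 is a member of a six-membered ring built from boron, two oxygens and a chain of three methylene carbons, and its third bond goes out of that ring to C6. The atoms B2, C6, C3 and O8 make up an open chain in the reactant. In the product, B2-O8 is the new bond, C6-C3 rises to a double bond and C3-O8 drops to a single bond. C6 is now a terminal methylene carbon, and O8 bridges C3 and B2. Both barriers are electronic energies in the gas phase, counted from the reactant at its lowest located minimum, on geometries from B3LYP-D3(BJ)/def2-SVP. This step's barrier is 27.8 kcal/mol at B3LYP-D3(BJ)/def2-SVP and 29.6 kcal/mol at B3LYP-D3(BJ)/def2-TZVP: it moves by +1.8 kcal/mol. The median move among 88 steps of its class computed alike is +1.4 kcal/mol; between +0.6 kcal/mol and +1.8 kcal/mol fall eight of ten moves: this step lies at the upper edge of that span. Take what B3LYP-D3(BJ)/def2-SVP gives for the barrier of a next step computed alike, add the class's median, and the result estimates the B3LYP-D3(BJ)/def2-TZVP barrier within an allowance of 0.8 kcal/mol: it held in eight of ten or more of these steps. This step's own barriers, 27.8 kcal/mol at B3LYP-D3(BJ)/def2-SVP and 29.6 kcal/mol at B3LYP-D3(BJ)/def2-TZVP, differ by 1.8 kcal/mol; after the median is added the sum, 29.2 kcal/mol, stands 0.4 kcal/mol away, within the allowance. None of the 88 steps counted is this step.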